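The bonds to be made and broken can all be read from the labels of `[CH2:4]=[CH:1][CH:3]=[O:7].C1C[CH:6]=[CH:2]1>>C1C[C@H:6]2[O:7][CH:3]=[CH:1][CH2:4][C@@H:2]12`. As drawn, from left to right, this step is a hetero-Diels-Alder reaction of a heterodiene with an alkene.

The heterodiene `[CH2:4]=[CH:1][CH:3]=[O:7]` is acrolein, a three-carbon chain with an oxygen on the end: C4 is a terminal methylene carbon double-bonded to C1, C1 is joined by a single bond to C3, and C3 is the aldehyde carbon, double-bonded to O7. The alkene `[CH:6]1=[CH:2]CC1` is cyclobutene, and C2 and C6 are its two double-bonded ring carbons. The reacting ends of the heterodiene are C4 and O7. C4 carries two hydrogens, C1 and C3 carry one each, and O7 carries none. C2 and C6 carry one hydrogen each, and each is also tied to one of the two ring methylene groups, which are joined to one another and take no part in the bond changes.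

Two bonds form: C4-C2 joins the methylene end to the alkene, and O7-C6 joins the oxygen to the other alkene carbon. C4-C1 drops to a single bond, C3-O7 drops to a single bond, and C2-C6 drops to a single bond. C1-C3 rises to a double bond. No hydrogen moves.

The product holds a new six-membered ring of O7, C3, C1, C4, C2 and C6, an enol ether with its double bond between C3 and C1, fused along C2-C6 to the four-membered ring of the alkene. C2 and C6 are now stereocentres, C6 bearing the oxygen and C2 bearing C4.

Both barriers are electronic energies in the gas phase, counted from the separated molecules, on geometries from B3LYP-D3(BJ)/def2-SVP. At B3LYP-D3(BJ)/def2-SVP this step's barrier is 13.9 kcal/mol, at B3LYP-D3(BJ)/def2-TZVP 17.8 kcal/mol: a move by +3.9 kcal/mol. Its class, 153 steps computed alike, has a median of +3.8 kcal/mol for that change, with eight of ten from +3.0 kcal/mol to +4.5 kcal/mol: this step lies inside that span. Add the class's median to a barrier at B3LYP-D3(BJ)/def2-SVP: in eight of ten or more of these steps the sum lay within 0.8 kcal/mol of the barrier at B3LYP-D3(BJ)/def2-TZVP; on a next step of the class allow for as much. This step's own sum, 17.7 kcal/mol, misses its barrier at B3LYP-D3(BJ)/def2-TZVP by 0.1 kcal/mol: within the allowance.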